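Groups at the reacting atoms come first: as drawn in `c1ccc(-[n:4]2[n:7][n:2][c:6](-c3cccnc3)[n:9]2)cc1>>c1ccc([N-:4][N+:9]#[C:6]c2cccnc2)cc1.[N:7]#[N:2]`, N4 carries a phenyl ring, C6 carries a pyridine ring, and N7, N2 and N9 carry no substituent at all. The step drawn here, read from left to right, is a loss of dinitrogen from a 2,5-disubstituted tetrazole to a nitrile imine.

The tetrazole is a five-membered ring of four nitrogens and one carbon. Walking round it from the phenyl-bearing nitrogen: N4 is bonded to N7, N7 to N2, N2 to C6, C6 to N9, and N9 back to N4. So N9 is the ring atom between the two substituted positions, while N7 and N2 are the neighbouring pair that links those positions the other way round. The pyridine ring is attached through a carbon one atom removed from its own nitrogen, and that nitrogen is not one of the reacting atoms. The reactant carries no formal charge as drawn.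

Two bonds break: C6-N2 and N4-N7. Those two cuts free N7 and N2 from the ring as a unit, and the pair leaves as dinitrogen, `[N:7]#[N:2]`, with N7-N2 drawn as a triple bond. What stays behind is an open chain, `c1ccc([N-:4][N+:9]#[C:6]c2cccnc2)cc1`. New in it is the triple bond drawn for C6-N9, with C6 still holding the pyridine ring. N9 now bears a formal positive charge, and N4, still holding the phenyl ring and still bonded to N9, bears a formal negative charge. The two charges cancel, and the chain is neutral overall.

The geometries come from B3LYP-D3(BJ)/def2-SVP; the barriers, electronic energies in the gas phase, count from the reactant at its lowest located minimum. The barrier of this step: 38.6 kcal/mol at B3LYP/def2-SVP; 38.7 kcal/mol at B3LYP-D3(BJ)/def2-SVP; the move, +0.1 kcal/mol. Among the 125 steps of its class computed alike the median move is 0.0 kcal/mol; between -0.5 kcal/mol and +0.2 kcal/mol lie eight of ten: this step lies inside that span. Between B3LYP/def2-SVP and B3LYP-D3(BJ)/def2-SVP the class's median move is small, 0.0 kcal/mol: on a next step of this class computed alike it is the allowance that counts: 0.5 kcal/mol around the barrier at B3LYP/def2-SVP with the median added, as in eight of ten or more of these steps. Tried on this step: 38.6 kcal/mol expected, 38.7 kcal/mol found at B3LYP-D3(BJ)/def2-SVP: off by 0.1 kcal/mol, inside the allowance.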